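Groups at the reacting atoms, read off `N#CC[N:1]=[N+:8]=[N-:5].c1cncc([C:7]#[CH:9])c1>>N#CC[n:1]1[n:8][n:5][cH:9][c:7]1-c1cccnc1`: a cyanomethyl group on N1, a pyridine ring on C7, a hydrogen on C9. The step drawn here, read from left to right, is a 1,3-dipolar cycloaddition of an azide to an alkyne. The azide `N#CC[N:1]=[N+:8]=[N-:5]` is an open chain of three nitrogens, N1, N8 and N5, with a formal plus on N8 and a formal minus on the terminal N5. The methylene carbon on N1 also bears the cyano group. The alkyne `[CH:9]#[C:7]c1cccnc1` is terminal: C9 is the end carbon, and C7 is bound to the pyridine ring at the position meta to the ring nitrogen. Two bonds form, N1-C7 and N5-C9. The product `N#CC[n:1]1[n:8][n:5][cH:9][c:7]1-c1cccnc1` has a five-membered ring of three nitrogens and two carbons. N8-N5, drawn double in the azide, and C7-C9, drawn triple in the alkyne, are ring bonds in the product. N1 and C7, the two substituted atoms, are neighbours in that ring, with C9 the one ring carbon bearing hydrogen. A barrier is counted from the separated molecules; all barriers rest on electronic energies from B3LYP-D3(BJ)/def2-SVP; the geometries are those optimised in the gas phase, and a solvent model enters by single-point energies on them. From the gas phase to a conductor-like polarizable continuum model of toluene this step's barrier goes from 11.8 kcal/mol to 13.2 kcal/mol; that makes a shift of +1.4 kcal/mol. With 486 steps of this class counted, the shifts centre on a median of +1.1 kcal/mol, with eight of ten inside +0.6 kcal/mol to +1.7 kcal/mol; this step, itself counted, lies within that span. As for a further step of this class, the barrier in the gas phase plus 1.1 kcal/mol serves as the estimate of the one in the conductor-like model of toluene, the margin being 0.6 kcal/mol (so far does the span reach from its median); the margin is on the shift alone, not on how true the continuum model is; with 0.6 kcal/mol of margin on 1.1 kcal/mol, eight cases of ten share the sign of the shift, while its size runs from +0.6 kcal/mol to +1.7 kcal/mol. This step's barrier by the rule is 11.8 kcal/mol plus 1.1 kcal/mol, which is 12.9 kcal/mol; computed in the conductor-like model of toluene, the barrier is 13.2 kcal/mol; the two lie 0.3 kcal/mol apart, inside the margin; the barrier in the gas phase, left as it is, lies 1.4 kcal/mol from the value computed in the conductor-like model of toluene.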